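Two bonds have to be made in `CC(=O)/[CH:3]=[N+:1](/C)[O-:7].C[C:5](C(=O)C(F)(F)F)=[CH2:2]>>CC(=O)[C@H:3]1[N:1](C)[O:7][CH2:2][C@@:5]1(C)C(=O)C(F)(F)F`: C3-C5 and O7-C2. C3-N1 drops to a single bond, and C5-C2 drops to a single bond as well. As drawn, from left to right, this step is a 1,3-dipolar cycloaddition of a nitrone to an alkene.

Read the drawing atom by atom. On the nitrone side, C3 carries an acetyl group and one hydrogen and is double-bonded to N1. N1 carries a methyl group and the formal positive charge, and it is joined to O7, which carries the formal negative charge. On the alkene side, C5 carries a methyl group and the trifluoroacetyl group and is double-bonded to C2, a methylene end. C3 is the carbon that meets C5, and O7 is the atom that meets C2. A ring closes through C3, N1, O7, C2 and C5, five atoms in all, and N1 keeps its methyl group. Outside the ring, an acetyl group stands on C3, and a methyl group and the trifluoroacetyl group stand on C5. Both C3 and C5 are stereocentres in the ring as drawn. The transition state treated here is the exo one, with the trifluoroacetyl group as the reference group on the alkene.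

Two conventions hold for the rest of this account. What follows is electronic energy at B3LYP-D3(BJ)/def2-SVP in the gas phase, with each barrier counted from the complex of the two partners, wherever nothing else is named. Bond orders are Wiberg bond orders in the IAO basis.

How far apart do C3 and C5 stand on the way up, and O7 and C2? Once 25% of the stretch of the path in which the bonds change lies behind, the electronic energy at B3LYP-D3(BJ)/def2-SVP in the gas phase has come to 9.2 kcal/mol above the complex of the two partners; C3-C5 measures 2.65 Å (bond order 0.10), O7-C2 measures 2.15 Å (0.21).

Where does the transition state lie? The transition state lies at 50% of the stretch of the path in which the bonds change. The path runs in one stage.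

How high is that transition state? The calculation arrives at a barrier that comes to 14.5 kcal/mol in electronic energy above the complex of the two partners at B3LYP-D3(BJ)/def2-SVP in the gas phase. Next to it stands a barrier that comes to 16.6 kcal/mol in electronic energy above the complex of the two partners at ωB97M-V/def2-TZVP//B3LYP-D3(BJ)/def2-SVP in the gas phase.

Is that transition state early, central or late? At the transition state the two forming bonds stand, on average, at 42% of their change in bond order; under 40% counts as early and over 60% as late, so it is central; the per cent of the stretch measures something else, the place on the way.

And on the way down, what do C3-C5 and O7-C2 measure? Once 99% of the stretch of the path in which the bonds change lies behind, the electronic energy at B3LYP-D3(BJ)/def2-SVP in the gas phase has come to 7.7 kcal/mol below the complex of the two partners; C3-C5 measures 1.68 Å (bond order 0.86), O7-C2 measures 1.45 Å (0.93).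

The path goes on beyond the point at 99% of that stretch: the energy there is still 7.5 kcal/mol above the minimum at the product end of the path. The calculation gives the step a -15.2 kcal/mol reaction energy in electronic energy between the minima at the two ends of the path at B3LYP-D3(BJ)/def2-SVP in the gas phase.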